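`C[C:3]1(C)[C:7](=O)[O:9][C@@H:5]1C=O`

The question is how the barrier to losing carbon dioxide from a substituted lactone changes when the group on C5 is varied, and which other quantity moves with it.

Each reactant as drawn is a four-membered ring of three carbons and one oxygen, with a carbonyl group in the ring. C3 bears two methyl groups and is bonded to the carbonyl carbon C7; C7 is bonded to the ring oxygen O9, O9 to C5, and C5 back to C3. C5 bears one hydrogen and the group that varies. Two bonds break in every member, C3-C7 and C5-O9, while C3-C5 rises to a double bond and O9-C7 rises to a double bond. One fragment is carbon dioxide, built from C7 and O9 with the carbonyl oxygen, and the other is an alkene carrying the varied group on C5. For the formyl member the change is `C[C:3]1(C)[C:7](=O)[O:9][C@@H:5]1C=O>>C[C:3](C)=[CH:5]C=O.O=[C:7]=[O:9]`.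

The reactants are the formyl member `C[C:3]1(C)[C:7](=O)[O:9][C@@H:5]1C=O`, the tert-butyl member `CC(C)(C)[C@@H:5]1[O:9][C:7](=O)[C:3]1(C)C`, the 4-pyridyl member `C[C:3]1(C)[C:7](=O)[O:9][C@@H:5]1c1ccncc1` and the trifluoromethyl member `C[C:3]1(C)[C:7](=O)[O:9][C@H:5]1C(F)(F)F`. In all four the atom bonded to C5 is a carbon, and what differs sits on that carbon. In the formyl and 4-pyridyl members that carbon is unsaturated; in the tert-butyl and trifluoromethyl members it is saturated, carrying three methyl groups or three fluorine atoms.

The forecaster reasoned that positive charge would build up on C5 at the transition state. It argued that the barrier would depend on how well the group on C5 could support that charge. The barrier should be lowest for the 4-pyridyl member, whose ring would spread the charge and give a conjugated alkene. The tert-butyl member should come second, with three methyl groups expected to support the charge. The formyl member should come third, with a carbonyl on C5 expected to disfavour the charge. The trifluoromethyl member should have the highest barrier, given three fluorines beside a centre that would become cationic.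

For the energies from here on, unless something else is named, an energy here is an electronic energy at ωB97M-V/def2-TZVP on geometries from B3LYP-D3(BJ)/def2-SVP in the gas phase, and a barrier is counted from the reactant at its lowest located minimum. Now the barriers. The blind forecast that the barriers would rise in the order the 4-pyridyl member, the tert-butyl member, the formyl member and the trifluoromethyl member does not hold: in rising order of the barrier in electronic energy above the reactant at its lowest located minimum at ωB97M-V/def2-TZVP//B3LYP-D3(BJ)/def2-SVP in the gas phase: the tert-butyl member, 40.8 kcal/mol; the 4-pyridyl member, 45.7 kcal/mol; the formyl member, 47.2 kcal/mol; the trifluoromethyl member, 49.1 kcal/mol. The four members span a range of 8.3 kcal/mol between the lowest and the highest value of the barrier in electronic energy above the reactant at its lowest located minimum at ωB97M-V/def2-TZVP//B3LYP-D3(BJ)/def2-SVP in the gas phase in the series.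

For the bonds, the bond orders are of Wiberg's kind, in the IAO basis, at B3LYP-D3(BJ)/def2-SVP. How far has C3-C7 come at the transition state in each member? In rising order of the share of its change in bond order that C3-C7 has made at the transition state: the 4-pyridyl member, 38%, and the tert-butyl member, 39%, and the formyl member, 41%, about the same; the trifluoromethyl member, 48%. In the geometry, in rising order of the length of C3-C7 at the transition state: the 4-pyridyl member, 1.76 Å, and the tert-butyl member, 1.78 Å, and the formyl member, 1.79 Å, about the same; the trifluoromethyl member, 1.84 Å. What of C5-O9, the other breaking bond? C5-O9 has covered 76% of the way to its product bond order at the transition state of the formyl member, and C5-O9 has covered 79% of the way to its product bond order at the transition state of the tert-butyl member. C5-O9 has covered 79% of the way to its product bond order at the transition state of the 4-pyridyl member, and C5-O9 has covered 73% of the way to its product bond order at the transition state of the trifluoromethyl member. How evenly do the two bonds change? In rising order of the synchronicity at the transition state: the 4-pyridyl member, 0.65, and the tert-butyl member, 0.66, and the formyl member, 0.70, about the same; the trifluoromethyl member, 0.79. Placed on the path, the transition state of the formyl member is central, the transition state of the tert-butyl member is central and the transition state of the 4-pyridyl member is central. For the fourth member, the transition state of the trifluoromethyl member is late.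

Now the reaction energies of the four members. In rising order of the reaction energy in electronic energy between the separate, relaxed molecules of the two sides at ωB97M-V/def2-TZVP//B3LYP-D3(BJ)/def2-SVP in the gas phase: the formyl member, -13.7 kcal/mol; the trifluoromethyl member, -12.1 kcal/mol; the 4-pyridyl member, -9.4 kcal/mol; the tert-butyl member, -6.1 kcal/mol. Does the reaction energy go along with the barrier here? Among the four members, in five of the six pairs that differ in both, the lower barrier in electronic energy above the reactant at its lowest located minimum at ωB97M-V/def2-TZVP//B3LYP-D3(BJ)/def2-SVP in the gas phase goes with the higher reaction energy between the separate, relaxed molecules of the two sides, in the other one with the lower.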